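`CC(=O)OC[C:8]1=[C:4](C(F)(F)F)[C@H:5]2CC[C@@H:3]1[C:9]2=[O:1]>>CC(=O)OC[C:8]1=[CH:3]CC[CH:5]=[C:4]1C(F)(F)F.[C-:9]#[O+:1]`

`COC(=O)[C:8]1=[C:4](C(F)(F)F)[C@@H:5]2CC[C@H:3]1[C:9]2=[O:1]>>COC(=O)[C:8]1=[CH:3]CC[CH:5]=[C:4]1C(F)(F)F.[C-:9]#[O+:1]`

The pair shown is made of two reactions of a single class: from left to right as drawn, a cheletropic loss of carbon monoxide from a cyclic ketone to a diene each time.

Apart from the ketones' mirrored configurations at C3 and C5, which do not affect the energies, one thing separates the two drawings: the group on C8. The acetoxymethyl member has a methylene carbon on C8, and that carbon carries the acetate oxygen; the methoxycarbonyl member has the ester carbonyl carbon directly on C8. Left-hand side, each member: one bridged bicyclic ketone, with the carbonyl carbon C9 as the bridge between C3 and C5, O1 double-bonded to C9, and a double bond between C4 and C8. Right-hand side, each member: two separate molecules, a six-membered ring with two carbon-carbon double bonds, and carbon monoxide. The changes are the same in both members. Two bonds break: C5-C9 and C3-C9. C9 and O1 are the carbon monoxide on the right, and C9-O1 rises to a triple bond. In the ring, C5-C4 rises to a double bond, C8-C3 rises to a double bond, and C4-C8 drops to a single bond. Note for later: on both sides the changed group is bonded to C8, and C8 is itself an atom whose bonds change, as an end of C4-C8 and of C8-C3. C8 is also next to C3, one of the two atoms that part from C9. C5, the other one, is reached from C8 through C4.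

The same structures, those optimised in the gas phase, are used in both media; lower means more negative or less positive, and a lower member is named only where the two differ by more than 1.0 kcal/mol; only the medium changes; the reaction energies stay electronic and at B3LYP-D3(BJ)/def2-SVP; for both members the reaction energy is taken between the separate, relaxed molecules of the two sides, right-hand side less left-hand side.

The acetoxymethyl member has a reaction energy of 12.3 kcal/mol in the gas phase, the methoxycarbonyl member one of 9.7 kcal/mol; the methoxycarbonyl member's reaction energy is the lower of the two, by 2.6 kcal/mol.

In a conductor-like polarizable continuum model of toluene the acetoxymethyl member shows a reaction energy of 12.8 kcal/mol, the methoxycarbonyl member one of 10.2 kcal/mol, so that the methoxycarbonyl member lies 2.6 kcal/mol lower.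

The difference, the methoxycarbonyl member's reaction energy less the acetoxymethyl member's, is itself a reaction energy: that of a formal exchange, the methoxycarbonyl member's reaction run forwards and the acetoxymethyl member's run backwards.

The acetoxymethyl member's reaction energy shifts by +0.5 kcal/mol between the gas phase and the conductor-like model of toluene; the methoxycarbonyl member's shifts by +0.5 kcal/mol; the difference is -2.6 kcal/mol both times: unchanged to the tenth.

For 320 pairs from 264 reactions of the class, by size, reaction energies shift by 1.3 kcal/mol in the median and differences change by 0.2 kcal/mol; eight in ten differences change by no more than 0.4 kcal/mol; a lower member is named in the gas phase in 192 pairs; in the conductor-like model of toluene that member stays lower in 178, gives way in none, and the call is too close in 14; this pair is part of that count.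

If a further pair from the class is to be judged, the difference in the gas phase is kept as the estimate in the conductor-like model of toluene, with 0.4 kcal/mol either way covering eight cases out of ten; of the 192 ranked pairs the ranking survives in 178; one reaction energy alone shifts by 1.3 kcal/mol in the median, at least double the 0.2 kcal/mol of a difference; the 0.4 kcal/mol reflects how the differences scatter, not how accurate the continuum model is.

In this pair the difference is the same to the tenth at both settings, within the rule's 0.4 kcal/mol; the methoxycarbonyl member stays the lower member, in the gas phase and in the conductor-like model of toluene.

How often such an estimate holds was counted on some computed cases of the class; for further cases it may hold less often.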